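`NCC(N)[O:3][CH3:5]`

Start with what is drawn around the reacting atoms: C5 is the carbon of a methyl group, bonded to O3 and to three hydrogens, of which two will be called H5a and H5b. O3 is an ether oxygen, and its other neighbour is a carbon bearing one hydrogen, an amino group and an aminomethyl group. The reaction as drawn is `NCC(N)[O:3][CH3:5]>>[H]/[C-:5]=[O+:3]/C(N)CN.[H][H]`. In this step a hydrogen-hydrogen bond forms, two carbon-hydrogen bonds break and a carbon-oxygen single bond becomes a double bond; the steps of its class, steps that start from one molecule, taken from two public data sets and computed anew, all share this pattern of bonds between the same elements. For the class it counts which bonds change and which of them share an atom, nothing else in the molecule; no member has more than 8 non-hydrogen atoms. For a synthetic chemist, the reactant is a small open-chain methyl ether with two primary amino groups, one on the carbon attached to O3 and one on the neighbouring methylene carbon. It has no ring and no formal charges. The step takes both departing hydrogens from the methyl carbon and gives two products, a hydrogen molecule and an organic fragment. H5b-H5a forms, the new bond of the hydrogen molecule. C5-H5b breaks, and C5-H5a breaks in the same step. C5-O3 rises to a double bond. At the saddle point, C5, H5a and H5b form a three-membered ring, and O3 lies outside it. In the organic product, C5 bears one hydrogen and a formal negative charge, and O3 bears a formal positive charge. These two charges stand on adjacent atoms, and the product is neutral overall. Both barriers count from the minimum at the reactant end of the path, at B3LYP-D3(BJ)/def2-SVP, with geometries and harmonic frequencies of that level, as an ideal gas at 298.15 K and 1 atm; in this class one molecule passes through the saddle point. To the electronic barrier are added the changes in zero-point energy and thermal enthalpy and the entropy term, which is minus the temperature times the change in entropy. For this step the calculation gives 86.0 kcal/mol in electronic energy and 79.1 kcal/mol in free energy: its correction is -6.9 kcal/mol. A lone molecule gives up neither its translation nor much of its rotation on the way up, so the entropy term stays small: -0.4 kcal/mol. 64 of this class's steps give a median correction of -6.5 kcal/mol; their middle four fifths span -7.2 kcal/mol to -6.1 kcal/mol; the step told here lies inside that range. Taking 6.5 kcal/mol off the electronic barrier of each of these steps gave the one in free energy to within 0.7 kcal/mol in at least four cases in five: the margin to keep. Here: 86.0 kcal/mol less 6.5 kcal/mol leaves 79.5 kcal/mol, against 79.1 kcal/mol computed: 0.4 kcal/mol apart, inside the margin.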